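Start with what stays the same in both reactions. You have the same partner in each, `C[C:5](=[S:4])c1ncco1`, with its C5-S4 double bond. Its counterpart is a five-membered ring holding one oxygen. Here is the cyano reaction as drawn: `N#C[c:2]1[cH:9][cH:1]o[cH:3]1.C[C:5](c1ncco1)=[S:4]>>C[C@@:5]1(c2ncco2)[C@H:3]2O[C@H:1]([CH:9]=[C:2]2C#N)[S:4]1`. What happens in it? C3 and C1, the two ring carbons bonded to the oxygen, take up the partner: C3-C5 forms, C1-S4 forms, C5-S4, C2-C3 and C1-C9 drop to single bonds and C2-C9 rises to a double bond. The bromo reaction makes the same changes. At the transition state of each member the reacting atoms form a ring of six atoms, endo.

So what differs? Just the group on C2: the cyano member starts from `N#C[c:2]1[cH:9][cH:1]o[cH:3]1`, the bromo member from `Br[c:2]1[cH:9][cH:1]o[cH:3]1`. C2 forms no new bond of its own, but it is bonded to C3, which does. The group therefore sits next to a reacting atom. That leaves you with some open questions. Does the group touch the barrier at all? Does it leave its mark on C3-C5 alone, or on C1-S4 too? And where does each step end?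

The barrier comes from the calculation, and here the level is ωB97M-V/def2-TZVP//B3LYP-D3(BJ)/def2-SVP in the gas phase, energies are told in electronic energy and a barrier is measured from the separated molecules, save where something else is named. From the bromo member to the cyano member the barrier in electronic energy above the separated molecules at ωB97M-V/def2-TZVP//B3LYP-D3(BJ)/def2-SVP in the gas phase goes up by 1.8 kcal/mol, from 9.3 kcal/mol to 11.1 kcal/mol.

Now look at each transition state. By bond order is meant the Wiberg bond order in the IAO basis, by charge the IAO charge, at B3LYP-D3(BJ)/def2-SVP. Take C3-C5, the new bond beside the group, and then C1-S4 at the other end of the ring. How do the two compare within each member? At the transition state of the bromo member, C1-S4 and C3-C5 are about equally far along, and C1-S4 and C3-C5 are about equally far along at the transition state of the cyano member. And between the members? The two members are about the same in the share of its change in bond order that C3-C5 has made, the share of its change in bond order that C1-S4 has made, the charge on C3, the charge on C1 and the charge on C5, all at the transition state. What about the position of the saddle point on the path? The transition state is central in both members.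

Turn now to the sulfur atom, which ends up bonded to C1. There the calculation has a charge of -0.07 e on S4 at the transition state of the bromo member and a charge of -0.05 e on S4 at the transition state of the cyano member.

Where does each step end? The reaction energy in electronic energy between the separate, relaxed molecules of the two sides at ωB97M-V/def2-TZVP//B3LYP-D3(BJ)/def2-SVP in the gas phase for the cyano member, -11.5 kcal/mol, is higher than that for the bromo member, -13.5 kcal/mol.

One further pair of barriers closes the case: the barrier in electronic energy above the separated molecules at B3LYP-D3(BJ)/def2-SVP in the gas phase for the bromo member, 7.0 kcal/mol, is lower than that for the cyano member, 8.3 kcal/mol.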